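I begin with the drawing.

`Cc1cc(=O)oc2c3c(ccc12)OC[C@H]1[C@@H]3c2c(C)[n:6][n:9](-[c:2]3[cH:3]cc(Cl)c[c:5]3[Cl:1])[c:4]2[O:7]C1(C)C`

I put my finger on the methyl group at the far end, on the lactone ring. I walk across the fused benzene ring, through the ether oxygen and around a six-membered ring. Next comes a second six-membered ring, with its carbon bearing two methyl groups and then O7. O7 leads me to C4, and C4 sits in a five-membered pyrazole ring. The next atom along that ring is N9. From N9 a single bond runs out to C2 of a chlorinated benzene ring. That bond, N9-C2, is my moving part. The step is the passage of two joined aromatic rings through a common plane. Around N9-C2, C4 belongs to a fused ring, N6 is bare, C5 bears a chlorine and C3 bears a hydrogen. Behind structures and energies stands the neural network potential OrbMol v2.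

The forecaster, blind to any calculation, took the flat form passed through to be the better of the two, with H3 beside O7 in a mild attractive contact and Cl1 beside N6, which carried only a lone pair. The other flat form was dismissed as far worse, for it pressed chlorine against oxygen. The five-membered ring was thought to splay its neighbours outward and leave the crowding modest, and the main cost was placed in electrostatics, the negative belt of the chlorine meeting the nitrogen lone pair, with some short-contact repulsion and angle opening at C2 and N9. Regained conjugation between the rings and the contact of H3 with O7 were expected to repay part of this. The fused pyran ring, the forecaster reasoned, tied the alkyl group on O7 back and left only lone pairs there, and the rest of the skeleton was counted a spectator. At the start the rings were pictured as strongly twisted to ease the clash of chlorine and lone pair, and the barrier was put at a moderate height.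

Now I read the calculation, and I start with the twist. The angle between the two ring planes is about 60° in the form it leaves, 0° at the saddle and about 55° in the form it reaches. For the twist at the start the forecast was 57°, about 3° too narrow. At the saddle point C4 faces C3 and N6 faces C5. At the saddle point the dihedral angle C4-N9-C2-C5 comes to -179°. I turn to the contacts. Where C4 passes C3, the nearest approach is O7···H3 at 2.03 Å. At the transition state, where N6 meets C5, N6···Cl1 is down to 2.85 Å. The potential imitates ωB97M-V in def2-TZVPD. Then I check the bond itself. At the transition state the angle C4-N9-C2 comes to 130°; it is 128° in the form it leaves and 128° in the form it reaches. N9-C2 runs from 1.41 Å through 1.42 Å in the transition state to 1.41 Å. Last, the energies. The measure is gas-phase electronic energy, from the first minimum. The turn demands a climb of 8.6 kcal/mol to the saddle point. The path started from a single initial conformer. The guess for the barrier, 4.5 kcal/mol, came out 4.1 kcal/mol too low. The end minus the start is 0.0 kcal/mol, too little to call one the lower. A second flat form, C4 beside C5, was left out.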